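`O=c1o[cH:5][cH:3][cH:4][cH:8]1.N#C/[CH:2]=[CH:6]/C(F)(F)F`

The bonds to be made are C8-C2 and C5-C6, in the reaction `O=c1o[cH:5][cH:3][cH:4][cH:8]1.N#C/[CH:2]=[CH:6]/C(F)(F)F>>N#C[C@H:2]1[C@H:8]2C(=O)O[C@H:5]([CH:3]=[CH:4]2)[C@@H:6]1C(F)(F)F`. No bond is drawn as breaking. In the same step C2-C6 drops to a single bond, C4-C3 rises to a double bond, and C8-C4 and C3-C5 drop to single bonds. Which atoms are these? C8 is bonded to the carbonyl carbon of the ring, C5 to the ring oxygen, C2 carries the cyano group and C6 the trifluoromethyl group.

The step drawn here, read from left to right, is a Diels-Alder reaction of a 2-pyrone with an alkene.

What has to be known about this step? Above all, how high its barrier is. The one saddle point of this step can be quoted as several numbers. Of each, a sceptic asks: counted from where, and with which method?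

A convention has to come in ahead of the first value: energies are given in electronic energy at ωB97M-V/def2-TZVP//B3LYP-D3(BJ)/def2-SVP in the gas phase and a barrier is counted from the separated molecules, unless something else is named. Under it, the step faces a barrier of 19.4 kcal/mol in electronic energy above the separated molecules at ωB97M-V/def2-TZVP//B3LYP-D3(BJ)/def2-SVP in the gas phase.

Where does that count begin? With the two molecules apart. The two partners also form a complex, and that complex is a second place to start. From there the same saddle point carries a barrier of 25.7 kcal/mol in electronic energy above the complex of the two partners at ωB97M-V/def2-TZVP//B3LYP-D3(BJ)/def2-SVP in the gas phase. How far apart do the two zeros lie at the geometry's own level? Counted from the complex of the two partners the barrier in electronic energy at B3LYP-D3(BJ)/def2-SVP in the gas phase is 8.5 kcal/mol higher than counted from the separated molecules. Keep basis-set superposition in mind: with a double-zeta basis, partners that sit close use each other's basis functions, so the complex and the saddle point both come out a few kcal/mol too low relative to the separated molecules.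

Now the method. The structures stay as they are, and only the energy evaluation changes: what does each method make of the same saddle point? With the saddle point and the minima on both sides kept as optimised at B3LYP-D3(BJ)/def2-SVP, the barrier in electronic energy above the separated molecules in the gas phase comes to 14.3 kcal/mol at B3LYP-D3(BJ)/def2-SVP, 14.0 kcal/mol at B3LYP-D3(BJ)/6-31G(d), 14.5 kcal/mol at M06-2X/6-31G(d), 17.5 kcal/mol at ωB97X-D/def2-SVP and 19.4 kcal/mol at ωB97M-V/def2-TZVP. A careful reader checks these against the geometry's own level, one at a time. Going from B3LYP-D3(BJ)/def2-SVP to B3LYP-D3(BJ)/6-31G(d)//B3LYP-D3(BJ)/def2-SVP, in electronic energy in the gas phase, moves the barrier, counted from the separated molecules, by 0.3 kcal/mol: the two values count as about the same. Next, going from B3LYP-D3(BJ)/def2-SVP to M06-2X/6-31G(d)//B3LYP-D3(BJ)/def2-SVP, in electronic energy in the gas phase, moves the barrier, counted from the separated molecules, by 0.2 kcal/mol: the two values count as about the same. Next to these two stands another: going from B3LYP-D3(BJ)/def2-SVP to ωB97X-D/def2-SVP//B3LYP-D3(BJ)/def2-SVP, in electronic energy in the gas phase, raises the barrier, counted from the separated molecules, by 3.2 kcal/mol.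

One question is left: what does a surrounding continuum do to the barrier, with the method held at the geometry's own level? One solvent comes with two models: going from the gas phase to a conductor-like polarizable continuum model of toluene at B3LYP-D3(BJ)/def2-SVP, in electronic energy, moves the barrier, counted from the separated molecules, by 0.4 kcal/mol: the two values count as about the same. In the same solvent, going from the gas phase to the SMD (solvation model based on density) continuum model of toluene at B3LYP-D3(BJ)/def2-SVP, in electronic energy, moves the barrier, counted from the separated molecules, by 0.2 kcal/mol: the two values count as about the same. A second solvent again comes with two models, and going from the gas phase to a conductor-like polarizable continuum model of acetonitrile at B3LYP-D3(BJ)/def2-SVP, in electronic energy, moves the barrier, counted from the separated molecules, by 0.9 kcal/mol: the two values count as about the same. Under the other model of that solvent, going from the gas phase to the SMD (solvation model based on density) continuum model of acetonitrile at B3LYP-D3(BJ)/def2-SVP, in electronic energy, lowers the barrier, counted from the separated molecules, by 1.4 kcal/mol.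

Where does the step lead once the two bonds stand? The step has a reaction energy that comes to -16.2 kcal/mol in electronic energy between the minima at the two ends of the path at B3LYP-D3(BJ)/def2-SVP in the gas phase. The calculation finds a reaction energy that comes to -23.4 kcal/mol in electronic energy between the minima at the two ends of the path at ωB97M-V/def2-TZVP//B3LYP-D3(BJ)/def2-SVP in the gas phase.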